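Exam question: for the reaction `[CH:5]#[N+:1][CH2-:2].C/[N:9]=[CH:6]/CC(F)F>>C[N:9]1[CH2:2][N:1]=[CH:5][C@H:6]1CC(F)F`, where on the path does the transition state lie, and how high is the barrier?

Answer: at the reactant end of the path, `[CH:5]#[N+:1][CH2-:2]` and `C/[N:9]=[CH:6]/CC(F)F` stand as two separate molecules, and no bond links them. In `[CH:5]#[N+:1][CH2-:2]` the atom C5 carries one hydrogen and is triply bonded to N1. N1 bears the positive formal charge and is singly bonded to C2, a methylene end with the negative formal charge. In `C/[N:9]=[CH:6]/CC(F)F` the atom N9 carries a methyl group and is doubly bonded to C6. C6 carries one hydrogen and the difluoroethyl group, whose outer carbon holds two fluorine atoms.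

As drawn, from left to right, this step is a 1,3-dipolar cycloaddition of a nitrile ylide to an imine.

The product `C[N:9]1[CH2:2][N:1]=[CH:5][C@H:6]1CC(F)F` holds a five-membered ring. Going round it, one meets N9, C2, N1, C5 and C6. Two bonds form. C5-C6 forms and joins the carbon that held the triple bond to the carbon that held the double bond. C2-N9 forms and joins the methylene end to the nitrogen that carries the methyl group. C6-N9 drops to a single bond. In the drawn product N1 is doubly bonded to C5 and carries no formal charge, and C6 is a stereocentre.

By bond order is meant the Wiberg bond order in the IAO basis. Barriers are counted from the complex of the two partners; unless something else is named they are given in electronic energy, in the gas phase, at B3LYP-D3(BJ)/def2-SVP.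

The atoms to watch are C5 with C6 and C2 with N9: on the computed path, 2% into the stretch of the path in which the bonds change, the electronic energy at B3LYP-D3(BJ)/def2-SVP in the gas phase stands at 5.2 kcal/mol above the complex of the two partners; C5-C6 is 2.71 Å long (bond order 0.07), C2-N9 is 2.74 Å long (0.05).

Where on the path does the transition state lie? The calculation finds that the transition state lies at 40% of the stretch of the path in which the bonds change.

How high is the barrier? The calculation gives a barrier in electronic energy above the complex of the two partners at B3LYP-D3(BJ)/def2-SVP in the gas phase that comes to 10.3 kcal/mol, and beside it stands a barrier in electronic energy above the complex of the two partners at ωB97M-V/def2-TZVP//B3LYP-D3(BJ)/def2-SVP in the gas phase that comes to 10.6 kcal/mol.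

How far has the making of the new bonds come at the transition state? Here the computed structure shows that the two forming bonds have made 27% of their change in bond order at the transition state, on average: by that measure (under 40% early, over 60% late) it is early; where it lies on the way, in per cent of the stretch, is another measure.

The path has a single stage.

On the product side of the transition state, the atoms to look at are again C5 with C6 and C2 with N9. In the calculation, 99% into the stretch of the path in which the bonds change, the electronic energy at B3LYP-D3(BJ)/def2-SVP in the gas phase stands at 44.2 kcal/mol below the complex of the two partners; C5-C6 is 1.63 Å long (bond order 0.93), C2-N9 is 1.62 Å long (0.93).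

The point at 99% of that stretch is not the path's end: its energy stands 10.7 kcal/mol above the minimum at the product end of the path. For the step as a whole, the calculation gives a reaction energy of -54.9 kcal/mol in electronic energy between the minima at the two ends of the path at B3LYP-D3(BJ)/def2-SVP in the gas phase.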